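`c1ccc2c(c1)C[C@H](Cc1ccncc1)[C:8]2=[O:7].[FeH2:5]<-1<-2(<-[C-]#[O+])<-[P:4](CC[NH:6]1CC[P]2(C(C)C)C(C)C)(C(C)C)C(C)C`

Our organic partner is an indanone: a benzene ring fused to a five-membered ring that holds the ketone C8-O7, with a pyridylmethyl group on the ring carbon next to C8. That ring carbon is a stereocentre. Neither C8 nor O7 carries a bond to the metal, and the pyridine nitrogen stays free of it too. We write the whole step on the board, the indanone on one side and its iron hydride partner on the other: `c1ccc2c(c1)C[C@H](Cc1ccncc1)[C:8]2=[O:7].[FeH2:5]<-1<-2(<-[C-]#[O+])<-[P:4](CC[NH:6]1CC[P]2(C(C)C)C(C)C)(C(C)C)C(C)C>>[FeH+:5]<-1<-2(<-[C-]#[O+])<-[P](C(C)C)(C(C)C)CC[NH:6]1CC[P:4]2(C(C)C)C(C)C.c1ccc2c(c1)C[C@H](Cc1ccncc1)[C@@H:8]2[O-:7]`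

In kind, the step is a hydride transfer from iron to a carbonyl carbon, which gives an ion pair. At the start the two drawn molecules lie together as one complex. OrbMol v2 (a neural network potential) provided both geometries and energies.

Now we read the metal. At the start Fe5 holds carbon monoxide and an amine pincer with two diisopropylphosphino arms. The pincer runs from P4 through an ethane bridge to N6, then through a second ethane bridge to the other phosphorus, and each bridge closes a five-membered ring with Fe5. Fe5 also holds H5a and H5b, and N6 holds H6. In the drawing, H5b and the carbon monoxide stay on Fe5 from start to end. By the drawing, C8-H5a forms while Fe5-H5a breaks. At the end, C8 has become a second stereocentre, O7 carries the negative charge, and Fe5 carries the positive one.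

The drawing leaves questions open for us. How far has H5a travelled at the top of the barrier? Does H6 sit near O7 by then? Does H5a lose all contact with Fe5 in the final form, and where does H6 finish?

Bond lengths at the start and the end are left out, as too few were checked. We turn to the top of the barrier, with C8, H5a and Fe5 in view. C8-H5a measures 1.58 Å at the top of the barrier, and at the top of the barrier Fe5-H5a reads 1.66 Å. O7···H6 is 1.97 Å at the top of the barrier, and at the top of the barrier N6-H6 stands at 1.02 Å. O7-C8 is 1.25 Å at the top of the barrier, and Fe5-H5b is 1.53 Å at the top of the barrier. Fe5-N6 is 2.08 Å at the top of the barrier, and Fe5-P4 is 2.19 Å at the top of the barrier.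

Moving on to the final form, we follow the two hydrogens in turn. At the end H5a still bridges to Fe5, though no bond is drawn. H6 stays on N6, and at the end it holds O7 in an ion pair, and its own move was not followed.

Next come the energies on the board. OrbMol v2 imitates ωB97M-V/def2-TZVPD, and a small network taught at this level on like steps corrected its electronic energies. All three points were computed with paired spins, as a singlet. The measure is gas-phase electronic energy, from the first minimum. For this hydride move we write down a 6.0 kcal/mol barrier. A single arrangement and conformer of the partners was followed, and a lower one may exist. The end lies 3.6 kcal/mol above the start. In one direction, forward or back, the barrier lies near the method's error. The electronic energies hold no zero-point energy, while a hydrogen moves in this step. This is a single step of the cycle, from a complex treated as already formed.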